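On the fluoroketene `O=[C:7]=[CH:6]F`, the fluorine sits on C6, and C6 is double-bonded to C7, the central carbon that also carries a doubly bonded oxygen. On the aldehyde `CC(C)(C)C[CH:5]=[O:8]`, C5 is the carbonyl carbon, double-bonded to O8. It holds one hydrogen, and next to it stands a methylene group that carries a tert-butyl group. The product `CC(C)(C)C[C@@H:5]1[O:8][C:7](=O)[C@H:6]1F` is a lactone with a four-membered ring. Setting the drawings side by side tells a chemist what has to happen. Two bonds form, C6-C5 and C7-O8. C6-C7 drops to a single bond, and C5-O8 drops to a single bond. C7 keeps its own oxygen as the carbonyl group of the ring, and O8 becomes the ring oxygen. The fluorine stays on C6, and the alkyl side chain stays on C5.

From the structures one would expect O8 to attack C7 and C6 to attack C5. The forecaster reasoned that C7-O8 would develop first because C7 should be strongly electrophilic and the lone pair on O8 should be readily available. It reasoned that C6-C5 would close afterwards. The forecaster argued that the fluorine on C6 should reinforce that sequence. The forecaster reasoned that the lack of a Lewis acid should make the barrier larger, and it thought the alkyl group beside C5 would add to it by getting in the way. The forecaster judged that the transition state would be central. The forecaster concluded that the path would run in two stages: the oxygen would attach to C7, and then the ring would close through C6 and C5.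

For the path itself, the level is B3LYP-D3(BJ)/def2-SVP in the gas phase and the energies are given in electronic energy, unless something else is named; a barrier is counted from the complex of the two partners. By bond order is meant the Wiberg bond order in the IAO basis, by charge the IAO charge. The atoms to watch are C6 and C5 on one side of the coming ring and C7 and O8 on the other. 2% into the stretch of the path in which the bonds change, the electronic energy at B3LYP-D3(BJ)/def2-SVP in the gas phase stands at 10.6 kcal/mol above the complex of the two partners; C6-C5 is 2.72 Å long (bond order 0.05), C7-O8 is 2.16 Å long (0.14).

Next comes the top of the climb. Where does the transition state lie? The transition state lies at 23% of the stretch of the path in which the bonds change. As for its place on the path, the blind forecast that the transition state would be central does not hold: judged by how far the bond changes have come, the transition state is early.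

A chemist planning a reaction asks straight away what that summit costs. The summit comes out as a barrier of 15.0 kcal/mol in electronic energy above the complex of the two partners at B3LYP-D3(BJ)/def2-SVP in the gas phase. Beside it stands a barrier of 17.0 kcal/mol in electronic energy above the complex of the two partners at ωB97M-V/def2-TZVP//B3LYP-D3(BJ)/def2-SVP in the gas phase. On the height, the blind forecast of 29.0 kcal/mol for the barrier in electronic energy above the complex of the two partners at B3LYP-D3(BJ)/def2-SVP in the gas phase was 14.0 kcal/mol too high.

Past the summit, the thing to look at is how the new ring stands on the way to the product. 49% into the stretch of the path in which the bonds change, the electronic energy at B3LYP-D3(BJ)/def2-SVP in the gas phase stands at 8.1 kcal/mol above the complex of the two partners; C6-C5 is 2.18 Å long (bond order 0.58), C7-O8 is 1.45 Å long (0.84).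

How far along the stretch does each new bond reach the midpoint of its change? C7-O8 reaches half of its change at 28% of the stretch of the path in which the bonds change. C6-C5 reaches half of its change at 41% of that stretch. The blind forecast that C7-O8 would change before C6-C5 along the path has the numbers leaning for it: they put C7-O8 ahead, though not by enough on every measure for a firm call. For the shape of the path as a whole, the forecast that the path would run in two stages does not hold: the path has a single stage.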